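Which bonds change in this step, and how high is its barrier in two kinds of calculation? In `CC(=O)OC[S:1]C.CC(C)[C:5](=[O:4])[O:8][OH:9]>>CC(=O)OC[S@@:1](C)=[O:9].CC(C)[C:5]([OH:4])=[O:8]`, the sulfur S1 carries a methyl group and a methylene group. As drawn, from left to right, this step is an oxidation of a sulfide or thiophene at sulfur by a peracid.

The methylene carbon on S1 also bears the single-bonded oxygen of an acetate ester, which places an oxygen one carbon away from S1, while S1 itself has no bond to any oxygen in the reactant. In the peracid, C5 carries an isopropyl group, a double bond to O4 and a single bond to O8. O8 is joined to O9, and O9 carries H9 and nothing else, which makes O9 the outer oxygen of the peroxide unit.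

Four bonds are drawn as made or broken, two of each. S1-O9 forms and O9-O8 breaks: the outer peroxide oxygen passes from the peracid to the sulfur. H9-O4 forms and O9-H9 breaks: the hydrogen passes from O9 to the oxygen that was the carbonyl oxygen of the peracid. At the carboxyl carbon, C5-O4 drops to a single bond and O8-C5 rises to a double bond. The new bond on the sulfur side is the one from S1 to O9, drawn double, and S1 is drawn with a defined configuration. The other product is a carboxylic acid, with the former H9 on O4 and O8 as its carbonyl oxygen. The acetate ester and the isopropyl group stand outside the change.

Gas phase, electronic energies, barriers from the complex of the two partners; the geometries come from B3LYP-D3(BJ)/def2-SVP. From the separated molecules this step's barrier at B3LYP-D3(BJ)/def2-SVP reads 1.8 kcal/mol; they first bind to a complex 13.1 kcal/mol below them, and from that complex the barriers here are counted. The depth of the complex is no sharp number here: in a double-zeta basis close partners borrow each other's basis functions, and that lowers both the complex and the transition state by a few kcal/mol against the separated molecules. The barrier of this step: 14.9 kcal/mol at B3LYP-D3(BJ)/def2-SVP; 23.5 kcal/mol at ωB97M-V/def2-TZVP; the move, +8.6 kcal/mol. For that change the class's median is +6.7 kcal/mol over 75 steps computed alike; eight of ten lie between +6.0 kcal/mol and +8.0 kcal/mol; this step lies over the upper end of that span. For a next step of this class computed alike: add the class's median to the barrier at B3LYP-D3(BJ)/def2-SVP and allow for 1.3 kcal/mol: in eight of ten or more of these steps the sum lay that near the barrier at ωB97M-V/def2-TZVP. For this step the sum is 21.6 kcal/mol and the barrier at ωB97M-V/def2-TZVP 23.5 kcal/mol: 1.9 kcal/mol apart, outside the allowance; taken as it is, the barrier at B3LYP-D3(BJ)/def2-SVP misses that at ωB97M-V/def2-TZVP by 8.6 kcal/mol; this step is itself among the 75 steps counted.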